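`CS[C:6](=[S:1])[O:7][c:8]1ccc(-c2ccoc2)cc1`

How much of a bond does C8 hold to oxygen, and how much to sulfur, at the top of the climb? Nothing can be said before the structures are on the table: `CS[C:6](=[S:1])[O:7][c:8]1ccc(-c2ccoc2)cc1>>CS[C:6]([S:1][c:8]1ccc(-c2ccoc2)cc1)=[O:7]`.

As drawn, from left to right, this step is a 1,3 shift of an aryl group from oxygen to sulfur in O-aryl thiono compounds.

C6 carries a methylthio group, S1 and O7. O7 links C6 to C8, a carbon of a benzene ring that bears a furan ring at the position para to C8. In the product C8 is bonded to S1, and O7 is the carbonyl oxygen on C6. So C8-S1 forms and C8-O7 breaks, while O7-C6 rises to a double bond and C6-S1 drops to a single bond.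

What has to be known? How long are the two bonds at the saddle point, how far has each changed, and what happens to the charge on oxygen and sulfur? Only then is the height worth asking about.

Lengths need a yardstick. The calculation supplies C8-O7 at 1.40 Å at the reactant end of the path and C8-S1 at 1.78 Å at the product end of the path. Against those, the saddle point shows 2.31 Å for C8-S1 and 1.87 Å for C8-O7 at the transition state.

Lengths alone leave the amount of bonding open. Here charges are IAO charges and bond orders are Wiberg bond orders in the IAO basis, at B3LYP-D3(BJ)/def2-SVP. The optimised structure carries a bond order of 0.52 for C8-S1 at the transition state and a bond order of 0.42 for C8-O7. How far is that from each bond's end point? C8-S1 has covered 51% of the way to its product bond order, and C8-O7 has covered 55% of the way to its product bond order. Which of the two has come further? C8-O7 and C8-S1 are about equally far along at the transition state. And where on the path does this structure stand? The saddle point is central, and the path has a single stage.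

What does the motion across the saddle point look like? The computed structure has a single imaginary frequency of 570i cm-1. How is that motion shared between the two bonds? C8-S1 makes up 27% of the stretching of the two forming and breaking bonds in the imaginary mode, and C8-O7 makes up 73% of the stretching of the two forming and breaking bonds in the imaginary mode.

Now the charges, atom by atom. The calculation has O7 with a charge of -0.29 e at the reactant end of the path and S1 with a charge of -0.15 e. Beside these stand O7 with a charge of -0.37 e at the transition state and S1 with a charge of -0.05 e.

That leaves the height of the climb and the end of the step. The setting, unless another is named: electronic energy, ωB97M-V/def2-TZVP//B3LYP-D3(BJ)/def2-SVP, the gas phase, with a barrier measured from the reactant at its lowest located minimum. The climb comes out as a 42.0 kcal/mol barrier in electronic energy above the reactant at its lowest located minimum at ωB97M-V/def2-TZVP//B3LYP-D3(BJ)/def2-SVP in the gas phase. The step ends with a -15.0 kcal/mol reaction energy in electronic energy between the reactant and the product, each at its lowest located minimum at ωB97M-V/def2-TZVP//B3LYP-D3(BJ)/def2-SVP in the gas phase.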